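Notes for later, one ring closure. Reactant end of the path, with the open chain on the left and the ring it gives on the right: `CC/[N:1]=[CH:2]/[C:9](C(F)(F)F)=[N+:6]=[N-:3]>>CC[n:1]1[cH:2][c:9](C(F)(F)F)[n:6][n:3]1`. The step drawn here, read from left to right, is a ring closure of an alpha-diazoimine to a 1,2,3-triazole.

Reading the left side atom by atom. N1 carries the ethyl group and stands double-bonded to C2. C2 carries one hydrogen and a single bond to C9. C9 holds the trifluoromethyl group and a double bond to N6. N6 has the formal plus charge and a double bond to N3, and N3 has the formal minus charge. That gives a chain of five atoms, N1, C2, C9, N6, N3, with N1 at one end and N3 at the other. Nothing joins those two ends on the left.

Now the right side. The same five atoms make a five-membered ring, and no atom of the ring carries a formal charge. The ethyl group is still on N1, the trifluoromethyl group still on C9, the hydrogen still on C2. The one bond drawn as new is N1-N3, so that is the bond that closes the ring. C2-C9, N1-C2 and N6-N3 stand in the ring too.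

Following this along the path needs a convention for energies and bonds. Here the level is B3LYP-D3(BJ)/def2-SVP in the gas phase, energies are told in electronic energy and a barrier is measured from the minimum at the reactant end of the path, save where something else is named. The charges are IAO charges and the bond orders are of Wiberg's kind, in the IAO basis.

The path runs in one stage. Where does the transition state lie? The transition state is reached at 28% of the stretch of the path in which the bonds change. How far has the bond change come at that saddle point? Judged by how far the bond change has come at the transition state, 18% (under 40% early, over 60% late), the transition state is early; the per cent of the stretch says where it lies on the way, which is another measure.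

The atoms to look at now are N1 and N3, the two ends of the chain. 25% of the way along the stretch of the path in which the bonds change, the electronic energy at B3LYP-D3(BJ)/def2-SVP in the gas phase lies 6.0 kcal/mol above the minimum at the reactant end of the path; N1-N3 measures 2.38 Å (bond order 0.25).

How high is the barrier on this path? The calculation gives a barrier of 6.1 kcal/mol at B3LYP-D3(BJ)/def2-SVP in the gas phase, in electronic energy, above the minimum at the reactant end of the path. Beside it stands a barrier of 8.4 kcal/mol at ωB97M-V/def2-TZVP//B3LYP-D3(BJ)/def2-SVP in the gas phase, in electronic energy, above the minimum at the reactant end of the path.

Where along the stretch does the ring-closing bond reach the middle of its change? N1-N3 has made half of its change by 63% of the stretch of the path in which the bonds change.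

Back to N1 and N3, the same two atoms in view. 97% of the way along the stretch of the path in which the bonds change, the electronic energy at B3LYP-D3(BJ)/def2-SVP in the gas phase lies 16.0 kcal/mol below the minimum at the reactant end of the path; N1-N3 measures 1.45 Å (bond order 1.14). From the point at 97% of that stretch the energy has 8.4 kcal/mol yet to fall to the minimum at the product end of the path. For the whole step, the calculation puts a reaction energy of -24.4 kcal/mol at B3LYP-D3(BJ)/def2-SVP in the gas phase, in electronic energy, between the minima at the two ends of the path.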